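`COC(=O)[C:7](C#N)=[N+:4]=[N-:6].C/[N:5]=[CH:3]/CC(F)F`

A methyl ester group and a cyano group sit on C7, the diazo carbon, in the step `COC(=O)[C:7](C#N)=[N+:4]=[N-:6].C/[N:5]=[CH:3]/CC(F)F>>COC(=O)[C@:7]1(C#N)[N:4]=[N:6][N:5](C)[C@@H:3]1CC(F)F`. In the imine partner, C3 carries one hydrogen and a difluoroethyl group whose two fluorine atoms share one carbon, and N5 carries a methyl group. As drawn, from left to right, this step is a 1,3-dipolar cycloaddition of a diazo compound to an imine. The diazo compound presents an open chain of three atoms, C7, N4 and N6, with a formal positive charge on N4 and a formal negative charge on N6. Its two ends, C7 and N6, are the atoms that take up new bonds. The imine presents its double bond C3-N5, with carbon at one end and nitrogen at the other. Two bonds form: C7-C3 joins the diazo carbon to the imine carbon, and N6-N5 joins the terminal nitrogen of the diazo compound to the imine nitrogen. C7-N4 drops to a single bond, and C3-N5 drops to a single bond. The product is a single molecule without formal charges, a five-membered ring that runs C7, N4, N6, N5, C3 and closes back on C7. Its one ring double bond stands between N4 and N6. C7 and C3 are both stereocentres in the product as drawn, with the configurations that its structure gives, and neither is a stereocentre in the reactants. All barriers rest on electronic energies from B3LYP-D3(BJ)/def2-SVP; every structure stays as optimised in the gas phase; a solvent model changes the energy alone; a barrier is counted from the separated molecules. The barrier of this step is 22.7 kcal/mol in a conductor-like polarizable continuum model of acetonitrile, 21.4 kcal/mol in the SMD (solvation model based on density) continuum model of acetonitrile; that makes a shift of -1.3 kcal/mol. In the class as counted, 65 steps, a median shift of -0.9 kcal/mol is found, and a span of -1.5 kcal/mol to -0.4 kcal/mol for eight of ten; this step, itself counted, lies within that span. As for a further step of this class, take 0.9 kcal/mol off its barrier in the conductor-like model of acetonitrile to estimate the one in the SMD model of acetonitrile, the margin being 0.6 kcal/mol (so far does the span reach from its median); that margin is on the change of model alone; more than half of the median shift is margin here (0.6 kcal/mol of 0.9 kcal/mol): the direction carries to a further step, the size much less so. This step's barrier by the rule is 22.7 kcal/mol less 0.9 kcal/mol, which is 21.8 kcal/mol; the calculation in the SMD model of acetonitrile gives 21.4 kcal/mol, so that 0.4 kcal/mol lies between the two, inside the margin; the barrier in the conductor-like model of acetonitrile, left as it is, lies 1.3 kcal/mol from the value computed in the SMD model of acetonitrile.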